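Eight atoms make up the ring of reacting atoms at the saddle point of `C=[CH:9][CH:1](N)[OH:8].[CH3:4][C:3]#[N:11]>>N[CH:1]=[O:8].[NH:11]=[C:3]=[CH2:4].C=[CH2:9]`: C1, C9, H4, C4, C3, N11, H8 and O8. What has to be known before any energy? Which bonds change. Read from the drawing, H4 leaves C4 and ends on C9, and H8 leaves O8 and ends on N11, so H4-C9 and H8-N11 are the two new bonds, while C4-H4, O8-H8 and C1-C9 break. C1-O8 rises to a double bond, and C4-C3 rises to a double bond. C3-N11 is drawn triple on the left and double on the right. Two molecules go in and three come out: `NC=O`, `C=C=N` and `C=C`.

The saddle point and the minima on both sides were optimised at B3LYP-D3(BJ)/def2-SVP in the gas phase, and every other level here is a single point on those geometries. Two things stay open. How high does this saddle point stand above the two separated molecules? And how much does that figure depend on the level at which the energy is taken?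

Before any figure comes the convention: energies are given in electronic energy at B3LYP-D3(BJ)/def2-SVP in the gas phase, unless something else is named, and a barrier is counted from the separated molecules. The calculation gives a 57.4 kcal/mol barrier in electronic energy above the separated molecules at B3LYP-D3(BJ)/def2-SVP in the gas phase. Is one figure enough? A sceptic asks next what remains with the dispersion term left out. Computed that way, the saddle point has a 62.9 kcal/mol barrier in electronic energy above the separated molecules at B3LYP/def2-SVP//B3LYP-D3(BJ)/def2-SVP in the gas phase. Another functional on another basis set comes next. Here the saddle point carries a 70.7 kcal/mol barrier in electronic energy above the separated molecules at M06-2X/def2-TZVP//B3LYP-D3(BJ)/def2-SVP in the gas phase. And a fourth level? There the saddle point has a 72.1 kcal/mol barrier in electronic energy above the separated molecules at ωB97M-V/def2-TZVP//B3LYP-D3(BJ)/def2-SVP in the gas phase.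

The two ends of the step need the same check. How far apart in energy do the two sides lie? The starting figure is a reaction energy in electronic energy between the separate, relaxed molecules of the two sides at B3LYP-D3(BJ)/def2-SVP in the gas phase that comes to 22.8 kcal/mol. Beside it stands a reaction energy in electronic energy between the separate, relaxed molecules of the two sides at B3LYP/def2-SVP//B3LYP-D3(BJ)/def2-SVP in the gas phase that comes to 19.2 kcal/mol. Next comes a reaction energy in electronic energy between the separate, relaxed molecules of the two sides at M06-2X/def2-TZVP//B3LYP-D3(BJ)/def2-SVP in the gas phase that comes to 27.6 kcal/mol. The last entry is a reaction energy in electronic energy between the separate, relaxed molecules of the two sides at ωB97M-V/def2-TZVP//B3LYP-D3(BJ)/def2-SVP in the gas phase that comes to 26.1 kcal/mol.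

Now the barrier again, with each level set against the geometry's own, in the same order. What does the dispersion term do at this saddle point? At B3LYP-D3(BJ)/def2-SVP, in electronic energy, the D3(BJ) dispersion term lowers the barrier, counted from the separated molecules, by 5.4 kcal/mol. Which way, and by how much, for the remaining two levels? In electronic energy in the gas phase, the change from B3LYP-D3(BJ)/def2-SVP to M06-2X/def2-TZVP//B3LYP-D3(BJ)/def2-SVP raises the barrier, counted from the separated molecules, by 13.3 kcal/mol. The final comparison asks the same of the fourth level: in electronic energy in the gas phase, the change from B3LYP-D3(BJ)/def2-SVP to ωB97M-V/def2-TZVP//B3LYP-D3(BJ)/def2-SVP raises the barrier, counted from the separated molecules, by 14.7 kcal/mol.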